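Which bonds have to be made and broken in `[BH3-:1][NH3+:6].FC(F)(F)[C:5](c1ccc(Br)cc1)=[O:4]>>[BH2:1][NH2:6].FC(F)(F)[C@H:5](c1ccc(Br)cc1)[OH:4]`? H6-O4 and H1-C5 form, while H6-N6 and B1-H1 break. That makes two bonds formed and two broken, and C5-O4 drops to a single bond.

Where does each moving hydrogen start and end? H6 stands on N6 in ammonia borane, `[BH3-:1][NH3+:6]`, and ends on O4 in the alcohol `[OH:4][C@@H:5](c1ccc(Br)cc1)C(F)(F)F`. H1 stands on B1 and ends on C5. Both transfers belong to the same step.

What do the two partners look like as drawn? Ammonia borane carries a formal negative charge on B1 and a formal positive charge on N6, with three hydrogens on each of these atoms. Of those six hydrogens, H6 and H1 are the two that move. The ketone `[O:4]=[C:5](c1ccc(Br)cc1)C(F)(F)F` has C5 joined to O4 by a double bond, and C5 also bears a trifluoromethyl group and a para-bromophenyl group.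

What is left at the end? The boron product `[BH2:1][NH2:6]` is drawn with no formal charges, with two hydrogens on B1 and two on N6, and these two atoms remain bonded to each other. C5 now carries four different groups: the former H1, O4, the trifluoromethyl group and the para-bromophenyl group. The alcohol is drawn as one enantiomer, whereas the ketone has no stereocentre. Both ends of the former carbonyl group have received a hydrogen, one from nitrogen and one from boron.

How high is the saddle point between these two sides?

No structure was relaxed in a solvent: each number there rests on single points at the gas-phase geometries and is set against the gas phase; energies are electronic, at B3LYP-D3(BJ)/def2-SVP, the barrier counted from the complex of the two partners; 0.5 kcal/mol or less counts as about the same. For the step that moves H6 and H1, the calculation finds a barrier of 7.6 kcal/mol in the gas phase.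

With the conductor-like model, acetonitrile raises the barrier by 2.4 kcal/mol; toluene raises it by 1.3 kcal/mol. With SMD, acetonitrile raises the barrier by 3.8 kcal/mol; toluene raises it by 1.7 kcal/mol. The bromine and the three fluorines stay on their carbons throughout the step.

Between the conductor-like model and SMD the barrier differs most for acetonitrile: by 1.4 kcal/mol, SMD's being the higher.

By charge is meant the IAO charge. The named atoms are B1 and N6 of ammonia borane, H6 on N6, H1 on B1, and C5 and O4 of the carbonyl group; at them H6-O4 and H1-C5 form, H6-N6 and B1-H1 break, and C5-O4 drops to a single bond. The named atoms bear 0.11 e less charge, whatever its sign, at the transition state than at the reactant end of the path. In every 100 steps computed alike whose named atoms bear over 0.10 e less charge, signs aside, at the transition state, acetonitrile in the conductor-like model lowers the barrier in 31, raises it in 34 and leaves it about the same in 35: this step belongs to the 34 with the higher barrier; in SMD acetonitrile raises this step's barrier.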